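Groups, straight off the drawing of `C/[C:3](O)=[CH:6]/[C:9](N)=[O:8]>>C[C@@:3]1(O)[O:8][C:9](N)=[CH:6]1`: C3 carries a methyl group and a hydroxyl group, C6 carries one hydrogen, and C9 carries an amino group and the carbonyl oxygen O8. What changes in this step is this: a carbon-oxygen bond forms, a carbon-carbon single bond becomes a double bond, a carbon-carbon double bond becomes a single bond and a carbon-oxygen double bond becomes a single bond; the class of this step holds steps that start from one molecule, taken from a public data set and computed anew, that share one pattern of such changes with it. The sorting looks at the changing bonds and at which of them share an atom, at nothing beyond in the molecule; the members hold up to 9 non-hydrogen atoms.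

The reactant is one open chain, a primary amide whose carbonyl carbon C9 is attached to the enol carbon C6. One double bond of the chain joins C3 and C6, with the methyl group and C9 trans across it as drawn, and the other joins C9 and O8. The carbonyl oxygen O8 bonds to the enol carbon C3, and the new C3-O8 bond forms. C3-C6 drops to a single bond. C9-C6 rises to a double bond. C9-O8 drops to a single bond. The product has the same formula as the reactant and holds a new four-membered ring of C3, O8, C9 and C6, with O8 as the ring oxygen between C3 and C9. C3 now bears four single bonds, to the methyl group, the hydroxyl group, O8 and C6, and is drawn as a stereocentre. C9 now bears the amino group, a single bond to O8 and a double bond to C6.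

Gas phase, electronic energies, barriers from the minimum at the reactant end of the path; the geometries come from B3LYP-D3(BJ)/def2-SVP. This step's barrier is 60.5 kcal/mol at B3LYP/def2-SVP and 60.2 kcal/mol at B3LYP-D3(BJ)/def2-SVP: it moves by -0.3 kcal/mol. The 123 steps of its class computed alike show +0.3 kcal/mol in the median for that change, eight of ten between -0.2 kcal/mol and +0.7 kcal/mol: this step lies under the lower end of that span. The class's median move is small, +0.3 kcal/mol, so it is the allowance that counts; what carries over to a next step computed alike is the barrier at B3LYP/def2-SVP plus the class's median, with an allowance of 0.5 kcal/mol, as an estimate of the barrier at B3LYP-D3(BJ)/def2-SVP: in the class itself that held for eight of ten or more of the steps. This step's own barriers, 60.5 kcal/mol at B3LYP/def2-SVP and 60.2 kcal/mol at B3LYP-D3(BJ)/def2-SVP, differ by 0.3 kcal/mol; the sum with the median, 60.8 kcal/mol, is 0.6 kcal/mol off, outside the allowance; here the barrier at B3LYP/def2-SVP taken as it is lies nearer than the sum. This step is one of the 123 steps counted.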